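The reaction `CC(C)C[C:7]([C:6](C)=[O:9])=[C:5]=[O:2].[CH2:1]=[O:8]>>CC(C)C[C:7]1=[C:6](C)[O:9][CH2:1][O:8][C:5]1=[O:2]` has to make O9-C1 and C5-O8, and no bond has to break. As drawn, from left to right, this step is a [4+2] cycloaddition of an alpha-oxoketene with a carbonyl compound to a 1,3-dioxin-4-one.

What are the two molecules? In the alpha-oxoketene, C5 is the ketene carbon, double-bonded to O2 and to C7. C7 carries an isobutyl group and is singly bonded to the ketone carbon C6. C6 bears a methyl group and is double-bonded to O9. The other molecule is formaldehyde: C1 bears two hydrogens and is double-bonded to O8.

Which atoms of one molecule meet which atoms of the other? O9, at one end of the chain O9, C6, C7, C5, meets C1. C5, at the other end of that chain, meets O8. The alpha-oxoketene supplies four atoms to the new ring, and formaldehyde supplies two.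

What becomes of the bonds already present? O9-C6 drops to a single bond. C7-C5 drops to a single bond. C1-O8 drops to a single bond. C6-C7 rises to a double bond. As drawn, O2 is double-bonded to C5 on both sides of the arrow.

What is new in the product? It has a six-membered ring containing both new bonds, with C1 now a methylene carbon between O8 and O9. The methyl group on C6 and the isobutyl group on C7 stand outside the ring.

Electronic energies in the gas phase, barriers from the separated molecules; both levels on geometries from B3LYP-D3(BJ)/def2-SVP. 6.6 kcal/mol at B3LYP/def2-SVP, 2.2 kcal/mol at B3LYP-D3(BJ)/def2-SVP: this step's barrier moves by -4.4 kcal/mol between the two. For that change the class's median is -6.0 kcal/mol over 67 steps computed alike; eight of ten lie between -7.6 kcal/mol and -4.9 kcal/mol; this step lies over the upper end of that span. Add the class's median to a barrier at B3LYP/def2-SVP: in eight of ten or more of these steps the sum lay within 1.6 kcal/mol of the barrier at B3LYP-D3(BJ)/def2-SVP; on a next step of the class allow for as much. This step's own sum, 0.6 kcal/mol, misses its barrier at B3LYP-D3(BJ)/def2-SVP by 1.6 kcal/mol: within the allowance; the allowance is the longer of the span's two sides, so a step beyond the span's nearer end can still lie within the allowance; with nothing added the two barriers lie 4.4 kcal/mol apart; this step is one of the 67 steps counted.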